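`F[B-:5](F)([CH2:7][CH:2]=[CH2:8])[N+:1](Cc1ccco1)=[CH2:4]>>F[B:5](F)[N:1](Cc1ccco1)[CH2:4][CH2:8][CH:2]=[CH2:7]`

`CCCC[N+:1]([B-:5](F)(F)[CH2:7][CH:2]=[CH2:8])=[CH2:4]>>CCCC[N:1]([B:5](F)F)[CH2:4][CH2:8][CH:2]=[CH2:7]`

The pair shown is made of two reactions of a single class: each time, from left to right as drawn, a transfer of the allyl group from boron to the imine carbon within the adduct of an allylborane with an imine, over a ring of six, giving an aminoborane.

The 2-furyl member and the propyl member differ in one group: the methylene carbon bonded to N1 carries a 2-furyl ring in the 2-furyl member and a propyl chain in the propyl member. On the left-hand side of each reaction stands a single molecule in which B5 bears two fluorine atoms and is bonded to N1 and to C7, the carbon through which the allyl group is attached. N1 is doubly bonded to the methylene carbon C4, and the drawing places a formal positive charge on N1 and a formal negative charge on B5. On the right-hand side stands the aminoborane, a neutral molecule with both formal charges gone. The right-hand side has the new bond C8-C4, and the bond C7-B5 is lost. N1-C4 drops to a single bond, C8-C2 drops to a single bond, and C2-C7 rises to a double bond, which leaves C7 as the terminal methylene of a butenyl chain on N1. On both sides the changed group stands one carbon away from N1, an atom whose bonds change.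

At neither level is a structure relaxed again: reactants and products stand as optimised at B3LYP-D3(BJ)/def2-SVP; right-hand side less left-hand side, taken between the reactant and the product, each at its lowest located minimum: that is either member's reaction energy; neither the kind of energy nor the medium changes: each number is an electronic reaction energy in the gas phase; lower means more negative or less positive, and a lower member is named only where the two differ by more than 1.0 kcal/mol. Taken at B3LYP/def2-SVP, the reaction energy is -26.3 kcal/mol in the 2-furyl member's case and -25.2 kcal/mol in the propyl member's, so that the 2-furyl member lies 1.1 kcal/mol lower. At B3LYP-D3(BJ)/def2-SVP the 2-furyl member shows a reaction energy of -25.4 kcal/mol, the propyl member one of -24.8 kcal/mol: a difference of 0.6 kcal/mol, too close to call. The propyl member's reaction energy less the 2-furyl member's equals the energy of an exchange on paper, in which the propyl member's reaction runs forwards and the 2-furyl member's backwards. The 2-furyl member's reaction energy shifts by +0.9 kcal/mol between B3LYP/def2-SVP and B3LYP-D3(BJ)/def2-SVP; the propyl member's shifts by +0.4 kcal/mol: the difference goes from +1.1 kcal/mol to +0.6 kcal/mol, a change of 0.5 kcal/mol. From 134 reactions of this class 182 pairs were formed and counted: the median shift of a reaction energy is 0.6 kcal/mol in size, the median change of a difference 0.6 kcal/mol; eight in ten differences change by 1.5 kcal/mol or less; a lower member is named at B3LYP/def2-SVP in 123 pairs; at B3LYP-D3(BJ)/def2-SVP that member stays lower in 85, gives way in 3, and the call is too close in 35; the pairs counted for the class include this pair. Looking ahead to the next pair of this class, estimate the difference at B3LYP-D3(BJ)/def2-SVP by the one at B3LYP/def2-SVP; eight times out of ten the two lie within 1.5 kcal/mol; the ranking is kept in 85 of 123 ranked pairs; single reaction energies are shifted no more than differences in this class: 0.6 kcal/mol against 0.6 kcal/mol in the median; what is measured is the change of level, not the error of either level. Carried over unchanged, this pair's difference would be off by 0.5 kcal/mol, within the 1.5 kcal/mol allowed; and a ranking is possible at B3LYP/def2-SVP (the 2-furyl member lower) but not at B3LYP-D3(BJ)/def2-SVP.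

How often such an estimate holds was counted on some computed cases of the class; for further cases it may hold less often.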